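Which bonds have to be made and broken in `CCC[CH:9]=[O+:8][BH-:3](C)C>>CCC[CH2:9][O:8][B:3](C)C`?

The bond H3-C9 forms and the bond B3-H3 breaks. The step drawn here, read from left to right, is a hydride shift from boron to carbon in the Lewis adduct of a borane and a carbonyl compound. On the left stands the adduct of butanal and dimethylborane: C9 is the carbonyl carbon of the aldehyde, carrying a propyl chain and one hydrogen of its own, and it is doubly bonded to O8. O8 bears a formal positive charge and has B3 as its second partner. B3 bears a formal negative charge and holds two methyl groups and H3. On the right stands butoxydimethylborane: C9 is now a methylene carbon carrying the former H3 beside its own hydrogen, and C9-O8 drops to a single bond. B3 has three bonds, two to the methyl groups and one to O8, and both O8 and B3 are formally neutral.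

The geometries come from B3LYP-D3(BJ)/def2-SVP and stay the same at both levels; all energies are electronic energies in the gas phase; reaction energies are differences between the reactant and the product, each at its lowest located minimum. From B3LYP-D3(BJ)/def2-SVP to B3LYP-D3(BJ)/def2-TZVP this step's reaction energy goes from -45.0 kcal/mol to -43.5 kcal/mol, a shift of +1.5 kcal/mol. Within the class, over 253 counted steps, the same change of level shifts the reaction energy by +1.1 kcal/mol in the median, by +0.3 kcal/mol to +1.5 kcal/mol in eight of ten; among those counted, this step lies at the upper end of that span. With a further step of this class in hand, the class's rule gives that step's reaction energy at B3LYP-D3(BJ)/def2-TZVP as the one at B3LYP-D3(BJ)/def2-SVP plus 1.1 kcal/mol; 0.8 kcal/mol is the margin, that span's farthest reach from its median; what the margin covers is the shift's spread among the counted steps, not the error of either level. This step by the rule: -45.0 kcal/mol plus 1.1 kcal/mol comes to -43.9 kcal/mol, against -43.5 kcal/mol at B3LYP-D3(BJ)/def2-TZVP; the difference, 0.4 kcal/mol, is inside the margin.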